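In `C[C:8]#[N+:6][N-:4]/[C:7](C)=[N:2]/C1CC1>>C[c:8]1[n:6][n:4][c:7](C)[n:2]1C1CC1`, the bond to be made joins C8 to N2, and no connection between atoms is lost. As drawn, from left to right, this step is a ring closure of an N-imidoyl nitrile imine to a 4H-1,2,4-triazole. The reactant is an open chain running through C8, N6, N4, C7 and N2. C8 carries a methyl group and is joined by a triple bond to N6, which bears a formal positive charge. N4, the next atom of the chain, bears a formal negative charge and has single bonds to N6 and C7. C7 carries the second methyl group and is joined by a double bond to N2, whose other substituent is a cyclopropyl group. The ends of this chain, C8 and N2, are the atoms that meet. In the product, C8-N2 closes a five-membered ring, and the formal charges are gone. In a Kekulé drawing of that ring, C7-N2 drops to a single bond, N4-C7 rises to a double bond, and C8-N6 is a double bond in place of the triple bond. N2 now bears three single bonds, to C8, C7 and the cyclopropyl group. Measured from the reactant at its lowest located minimum, the two barriers share one level, B3LYP-D3(BJ)/def2-SVP in the gas phase, which also gave geometries and harmonic frequencies; in this class one molecule passes through the saddle point. No vibration is ever at rest; what all of them keep at absolute zero is the zero-point energy, and its change enters the barrier. For this step the calculation gives 5.3 kcal/mol in electronic energy and 4.9 kcal/mol with zero-point energy: its correction is -0.4 kcal/mol. Among 33 steps of this class the correction runs from -0.7 kcal/mol to -0.4 kcal/mol in four cases of five, with -0.5 kcal/mol as its median; the step told here lies at the upper end of that range. A margin of 0.2 kcal/mol around the electronic barrier less 0.5 kcal/mol took in at least four in five of these steps: keep it for a further step. On this step the rule predicts 4.8 kcal/mol, the calculation finds 4.9 kcal/mol, 0.1 kcal/mol away, inside the margin.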